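Look at this drawing with me before anything else: `COC(=O)c1cccc([C:9]#[N+:6][S-:5])c1.Cl[C:4]#[CH:1]>>COC(=O)c1cccc(-[c:9]2[n:6][s:5][c:4](Cl)[cH:1]2)c1`. On seeing it, the forecaster thought of a reactive dipole meeting a small alkyne. As drawn, from left to right, this step is a 1,3-dipolar cycloaddition of a nitrile sulfide to an alkyne. Partner A is `COC(=O)c1cccc([C:9]#[N+:6][S-:5])c1`, which bears S5, N6 and C9, and partner B is `[CH:1]#[C:4]Cl`, which bears C1 and C4.

What can you read off the structures? In partner A, C9 is triple-bonded to N6, N6 carries a positive formal charge and S5 a negative one. C9 is attached to a benzene ring, and that ring also bears a methyl ester group in the meta position. In partner B, a triple bond joins C1 to C4, C1 bears hydrogen and C4 bears chlorine. Which bonds must form? Two of them: C9-C1 and S5-C4. The product as drawn holds a five-membered ring.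

Now reason along with the forecaster. How high should the climb be? The forecaster reasoned that a reactive dipole and a small alkyne would keep the enthalpic part of the climb low. It reasoned that a bimolecular step would lose translational and rotational entropy, and that this would add a free-energy penalty.

And the geometry at the top of that climb? The forecaster reasoned that C9-C1 would be the shorter contact because it was a carbon-carbon bond. S5-C4 should stay the longer contact because sulfur was the larger atom and its final bond was longer. Where on the path should the saddle point lie? The forecaster expected both distances to remain remote from their product values. The triple bonds should only be starting to bend. The forecaster concluded that a strongly exergonic step would have an early transition state.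

Now turn to the calculation. The level is B3LYP-D3(BJ)/def2-TZVP//B3LYP-D3(BJ)/def2-SVP in the gas phase and the energies are given in free energy (low modes after Grimme, 1 M), unless something else is named; a barrier is counted from the separated molecules. The saddle point on this path has a single imaginary frequency of 388i cm-1. Start with the electronic picture of the climb, which is a barrier in electronic energy above the separated molecules at B3LYP-D3(BJ)/def2-SVP in the gas phase that comes to 8.3 kcal/mol. For the full free-energy picture, you get a barrier in free energy (low modes after Grimme, 1 M) above the separated molecules at B3LYP-D3(BJ)/def2-TZVP//B3LYP-D3(BJ)/def2-SVP in the gas phase that comes to 19.9 kcal/mol. The blind forecast of 24.0 kcal/mol for the barrier in free energy (low modes after Grimme, 1 M) above the separated molecules at B3LYP-D3(BJ)/def2-TZVP//B3LYP-D3(BJ)/def2-SVP in the gas phase was 4.1 kcal/mol too high. Seen from one end of the step to the other, there is a -68.1 kcal/mol reaction energy in free energy (low modes after Grimme, 1 M) between the separate, relaxed molecules of the two sides at B3LYP-D3(BJ)/def2-TZVP//B3LYP-D3(BJ)/def2-SVP in the gas phase.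

What does it cost to bend the two partners into their shapes at the saddle point? The electronic distortion energy of partner A at B3LYP-D3(BJ)/def2-SVP in the gas phase, 11.7 kcal/mol, is larger than that of partner B, 8.9 kcal/mol. Against that cost stands an electronic interaction energy of -12.4 kcal/mol between the two distorted partners at the transition state at B3LYP-D3(BJ)/def2-SVP in the gas phase. And the frontier orbitals? The gap from the HOMO of partner A to the LUMO of partner B at B3LYP-D3(BJ)/def2-SVP, 6.8 eV, is larger than the gap from the HOMO of partner B to the LUMO of partner A at B3LYP-D3(BJ)/def2-SVP, 5.3 eV. By bond order is meant the Wiberg bond order in the IAO basis, by charge the IAO charge, at B3LYP-D3(BJ)/def2-SVP. Which way does charge go? Partner A has given up 0.07 e of charge at the transition state, and partner B has taken up 0.07 e of charge at the transition state. On the sulfur atom you can follow it from -0.09 e on S5 at the reactant end of the path to 0.05 e on S5 at the transition state.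

Let us go to the contacts themselves. The optimised structure has C9-C1 at 2.32 Å. The forecast of 2.22 Å for C9-C1 was 0.10 Å too short, which counts as a hit. On the sulfur side, the same structure has S5-C4 at 2.78 Å. The forecast of 2.62 Å for S5-C4 was 0.16 Å too short. What do these contacts become? The path ends with C9-C1 at 1.44 Å at the product end of the path and S5-C4 at 1.74 Å.

How do the two bonds share the motion over the top? Of the stretching of the two forming bonds in the imaginary mode, C9-C1 makes up 68%. And what of their course along the whole path? Along the path the bonds change in one stage. The saddle point has a bond order of 0.22 for C9-C1 at the transition state and a bond order of 0.20 for S5-C4. C9-C1 has made 18% of its change in bond order, and S5-C4 has made 17% of its change in bond order. At the transition state, C9-C1 and S5-C4 are about equally far along, with a synchronicity of 0.97 at the transition state. As for the position of the transition state on the path, the blind forecast that the transition state would be early holds: the saddle point is early. With the geometries unchanged, a better level, ωB97M-V/def2-TZVP, gives this step a reaction energy of -77.0 kcal/mol in free energy.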